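Two bonds have to be made in `[CH2:5]=[N+:7]=[N-:9].CCOC(=O)C[C:3]#[CH:6]>>CCOC(=O)C[C:3]1=[CH:6][N:9]=[N:7][CH2:5]1`: C5-C3 and N9-C6. Neither side of the drawing shows a bond that breaks outright. As drawn, from left to right, this step is a 1,3-dipolar cycloaddition of a diazo compound to an alkyne.

Read from the structures, C5 is the carbon end of the diazo compound and N9 its terminal nitrogen, with N7 between them. On the alkyne, C3 carries the methylene group that leads to the ester group, and C6 carries hydrogen. The new bond C5-C3 therefore joins carbon to carbon, and the new bond N9-C6 joins the terminal nitrogen to the hydrogen-bearing end of the alkyne. C5-N7 drops to a single bond. C3-C6, a triple bond in the reactant, is drawn as a double bond in the product. The product ring holds five atoms: C3, C6, N9, N7 and C5. At the saddle point the reacting atoms form a ring of five atoms.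

The saddle point and the minima on both sides were optimised at B3LYP-D3(BJ)/def2-SVP, and every other level here is a single point on those geometries. How high does this saddle point stand above the separated molecules? How far does that number differ from one level to another? What energy lies between the two sides of the step?

The setting, unless another is named: electronic energy, B3LYP-D3(BJ)/def2-SVP, the gas phase, with a barrier measured from the separated molecules.

The shifts come before the barriers, and the levels run from one functional to the next and then from one basis set to the next. The opening case keeps the functional of the geometry's own level: from B3LYP-D3(BJ)/def2-SVP to B3LYP-D3(BJ)/def2-TZVP//B3LYP-D3(BJ)/def2-SVP the barrier, counted from the separated molecules, rises by 2.4 kcal/mol; both barriers are in electronic energy in the gas phase. A change of functional gives the next case: from B3LYP-D3(BJ)/def2-SVP to PBE0-D3(BJ)/def2-TZVP//B3LYP-D3(BJ)/def2-SVP the barrier, counted from the separated molecules, rises by 1.1 kcal/mol; both barriers are in electronic energy in the gas phase. Two levels remain, and they share a functional and differ in basis set. For the one of them, from B3LYP-D3(BJ)/def2-SVP to ωB97X-D/6-311+G(d,p)//B3LYP-D3(BJ)/def2-SVP the barrier, counted from the separated molecules, rises by 4.1 kcal/mol; both barriers are in electronic energy in the gas phase. For the other, from B3LYP-D3(BJ)/def2-SVP to ωB97X-D/def2-TZVP//B3LYP-D3(BJ)/def2-SVP the barrier, counted from the separated molecules, rises by 5.8 kcal/mol; both barriers are in electronic energy in the gas phase.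

The barriers themselves stand in the same order of levels. Keeping the structures of the saddle point and of the minima on both sides as B3LYP-D3(BJ)/def2-SVP gave them, the barrier in electronic energy above the separated molecules in the gas phase is 12.1 kcal/mol at B3LYP-D3(BJ)/def2-SVP, 14.5 kcal/mol at B3LYP-D3(BJ)/def2-TZVP, 13.2 kcal/mol at PBE0-D3(BJ)/def2-TZVP, 16.2 kcal/mol at ωB97X-D/6-311+G(d,p) and 17.9 kcal/mol at ωB97X-D/def2-TZVP.

The reaction energies take that order too. For the step as drawn, the calculation arrives at a reaction energy of -57.0 kcal/mol at B3LYP-D3(BJ)/def2-SVP in the gas phase, in electronic energy, between the separate, relaxed molecules of the two sides. The second level in line gives a reaction energy of -51.8 kcal/mol at B3LYP-D3(BJ)/def2-TZVP//B3LYP-D3(BJ)/def2-SVP in the gas phase, in electronic energy, between the separate, relaxed molecules of the two sides. The third gives a reaction energy of -62.4 kcal/mol at PBE0-D3(BJ)/def2-TZVP//B3LYP-D3(BJ)/def2-SVP in the gas phase, in electronic energy, between the separate, relaxed molecules of the two sides. The fourth brings a reaction energy of -59.4 kcal/mol at ωB97X-D/6-311+G(d,p)//B3LYP-D3(BJ)/def2-SVP in the gas phase, in electronic energy, between the separate, relaxed molecules of the two sides. The fifth brings a reaction energy of -57.6 kcal/mol at ωB97X-D/def2-TZVP//B3LYP-D3(BJ)/def2-SVP in the gas phase, in electronic energy, between the separate, relaxed molecules of the two sides.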